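Question: for the reaction given below, where on its path does the transition state lie, how high is the barrier, and in what sequence do the two new bonds change?

Answer: the reaction as drawn is `c1ccc([N+:2](=[CH2:1])[O-:4])cc1.Fc1ccccc1[C:3]#[CH:8]>>Fc1ccccc1[C:3]1=[CH:8][CH2:1][N:2](c2ccccc2)[O:4]1`. The first partner, `[CH2:1]=[N+:2]([O-:4])c1ccccc1`, has a phenyl ring on N2. The same nitrogen carries O4, which bears the formal negative charge, and it is joined by a double bond to the methylene carbon C1, so N2 bears the formal positive charge. The second partner, `[CH:8]#[C:3]c1ccccc1F`, is a terminal alkyne: C8 carries a hydrogen, and C3 carries a benzene ring with a fluorine on the carbon next to the point of attachment. In the product, `Fc1ccccc1[C:3]1=[CH:8][CH2:1][N:2](c2ccccc2)[O:4]1`, C1 is bonded to C8 and O4 is bonded to C3. So two bonds form, C1-C8 and O4-C3. The product holds a ring of five atoms. C1-N2 drops to a single bond, and the triple bond C8-C3 drops to a double bond. C1 keeps its two hydrogens and C8 its one. As drawn, from left to right, this step is a 1,3-dipolar cycloaddition of a nitrone to an alkyne.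

The pairs of atoms to look at along the path are C1 with C8 and O4 with C3. By bond order is meant the Wiberg bond order in the IAO basis. What follows is electronic energy at B3LYP-D3(BJ)/def2-SVP in the gas phase, with each barrier counted from the complex of the two partners, wherever nothing else is named. In the calculation, 24% of the way along the stretch of the path in which the bonds change, the electronic energy at B3LYP-D3(BJ)/def2-SVP in the gas phase lies 10.1 kcal/mol above the complex of the two partners; C1-C8 measures 2.26 Å (bond order 0.24), O4-C3 measures 2.45 Å (0.13).

Where does the transition state lie? The transition state is reached at 32% of the stretch of the path in which the bonds change. How high is the barrier there? The calculation finds a barrier of 10.8 kcal/mol at B3LYP-D3(BJ)/def2-SVP in the gas phase, in electronic energy, above the complex of the two partners. The same saddle point carries a barrier of 15.2 kcal/mol at ωB97M-V/def2-TZVP//B3LYP-D3(BJ)/def2-SVP in the gas phase, in electronic energy, above the complex of the two partners.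

How far have the forming bonds come at this saddle point? At the transition state the two forming bonds stand, on average, at 27% of their change in bond order; under 40% counts as early and over 60% as late, so it is early; the per cent of the stretch measures something else, the place on the way. Which of the two, C1-C8 or O4-C3, has come further there? At the transition state, C1-C8 is further along than O4-C3.

Do the two bonds change together or one after the other? Along the path C1-C8 changes before O4-C3. In terms of the stretch, C1-C8 is half changed at 39% of the stretch of the path in which the bonds change, and O4-C3 is half changed at 67% of that stretch. The path runs in one stage.

The pairs to read again are C1 with C8 and O4 with C3. 75% of the way along the stretch of the path in which the bonds change, the electronic energy at B3LYP-D3(BJ)/def2-SVP in the gas phase lies 12.8 kcal/mol below the complex of the two partners; C1-C8 measures 1.57 Å (bond order 0.93), O4-C3 measures 1.89 Å (0.62). The point at 75% of that stretch is not the path's end: its energy stands 33.2 kcal/mol above the minimum at the product end of the path. The step as computed has a -46.0 kcal/mol reaction energy at B3LYP-D3(BJ)/def2-SVP in the gas phase, in electronic energy, between the minima at the two ends of the path.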